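Start at the reactant end, with nothing yet changed, and ask only what the drawings commit us to. One partner is `C[C-:3](C)/[O+:1]=[N:7]\O`: C3 carries two methyl groups and a formal negative charge, its neighbour O1 carries the formal positive charge and is drawn with a double bond to N7, and N7 bears a hydroxyl group. The other partner is `C#[CH:8]`, where C8 is an alkyne carbon holding H8. The product is `C#[C:8][C:3](C)(C)[O:1][NH:7]O`. Reading one drawing against the other gives the list of changes. C3-C8 forms. N7-H8 forms. C8-H8 breaks. The hydrogen thus leaves the alkyne carbon for the nitrogen, while that same carbon is joined to C3. O1-N7 drops to a single bond, and the formal charges on C3 and O1 vanish.

The drawings say nothing further, and a sceptic has to write down what remains open. How high does the energy stand along the way, and counted from where? Where on the path is the transition state? Does H8 let go of C8 as it takes hold of N7, or is one of these two events done while the other waits?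

No answer can be read until the terms are fixed. For how far a bond has come, the bond orders are of Wiberg's kind, in the IAO basis. For the heights, energies are given in electronic energy at B3LYP-D3(BJ)/def2-SVP in the gas phase, unless something else is named, and a barrier is counted from the complex of the two partners.

Now walk the path. The things to watch are the gap between C3 and C8, the distance from H8 to N7, and the grip that C8 still has on H8. At a point on the reactant side of the summit, 26% into the stretch of the path in which the bonds change, the electronic energy at B3LYP-D3(BJ)/def2-SVP in the gas phase stands at 9.6 kcal/mol above the complex of the two partners; C3-C8 is 2.26 Å long (bond order 0.19), N7-H8 is 1.80 Å long (0.13), C8-H8 is 1.12 Å long (0.82).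

What has to be known next is the location of the summit itself, and the computed path places it: the transition state lies at 41% of the stretch of the path in which the bonds change. The height there comes out as a 10.8 kcal/mol barrier in electronic energy above the complex of the two partners at B3LYP-D3(BJ)/def2-SVP in the gas phase. A sceptic asks whether a second method on the same geometry tells a different height; that check returns an 11.3 kcal/mol barrier in electronic energy above the complex of the two partners at ωB97M-V/def2-TZVP//B3LYP-D3(BJ)/def2-SVP in the gas phase.

Look again at the same three contacts on the product side of the summit, with the eye on H8 between its two neighbours. There, 49% into the stretch of the path in which the bonds change, the electronic energy at B3LYP-D3(BJ)/def2-SVP in the gas phase stands at 10.3 kcal/mol above the complex of the two partners; C3-C8 is 2.02 Å long (bond order 0.42), N7-H8 is 1.62 Å long (0.24), C8-H8 is 1.19 Å long (0.69).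

One question remains, that of the hydrogen's two bonds, and two points alone are thin ground for it. It needs the whole course of both bond orders, and from that course the calculation finds that along the path N7-H8 and C8-H8 change together.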